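In `C[CH2:8][O:3]N` the methylene carbon C8 bears a methyl group and two hydrogens and is bonded to oxygen O3, whose other neighbour is the nitrogen of an amino group. In `N/[CH:4]=[CH:7]\N` the two alkene carbons C4 and C7 each bear one amino group and one hydrogen, and the two amino groups stand cis across the double bond. The step as drawn is `C[CH2:8][O:3]N.N/[CH:4]=[CH:7]\N>>C[CH2:8][CH:4](N)[CH:7](N)[O:3]N`. This step is classed by the bonds that change in it: a carbon-carbon bond forms, a carbon-oxygen bond forms, a carbon-oxygen bond breaks and a carbon-carbon double bond becomes a single bond; the other members are steps that start from two molecules, taken from a public data set and computed anew, that share this pattern. The class takes in which changing bonds share an atom and leaves out all else in a structure; in size the members go up to 10 non-hydrogen atoms. Four atoms react: C8 and O3 of the ethyl compound, C4 and C7 of the alkene. The bond C8-O3 breaks, the new bonds C8-C4 and O3-C7 form, and C7-C4 drops to a single bond. Both new bonds end at the alkene carbons, one carbon-carbon and one carbon-oxygen, so the two fragments of the broken bond add across the former double bond. At the saddle point the reacting atoms form a ring of four atoms, in which C8 is linked to O3, O3 to C7, C7 to C4 and C4 to C8. The product `C[CH2:8][CH:4](N)[CH:7](N)[O:3]N` is an open chain. C4 now bears a hydrogen, an amino group and the ethyl group through C8; C7 bears a hydrogen, an amino group and the oxygen O3 with its amino group. Geometries from B3LYP-D3(BJ)/def2-SVP; on them electronic energies in the gas phase, barriers from the separated molecules. The barrier of this step: 78.2 kcal/mol at M06-2X/def2-TZVP; 75.5 kcal/mol at ωB97M-V/def2-TZVP; the move, -2.7 kcal/mol. Among the 179 steps of its class computed alike the median move is -2.8 kcal/mol; between -4.1 kcal/mol and -1.7 kcal/mol lie eight of ten: this step lies inside that span. What carries over to a next step computed alike is the barrier at M06-2X/def2-TZVP plus the class's median, with an allowance of 1.3 kcal/mol, as an estimate of the barrier at ωB97M-V/def2-TZVP: in the class itself that held for eight of ten or more of the steps. With nothing added this step's barrier at M06-2X/def2-TZVP lies 2.7 kcal/mol from the one at ωB97M-V/def2-TZVP; the class's median brings it to 75.4 kcal/mol, which is 0.1 kcal/mol off: within the allowance. The 179 steps counted include this step.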